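The isopropyl member: `CC(C)[C:5]1=[CH:2][CH2:8][C:1](=O)[O:4][C@H:7]1C>>CC(C)/[C:5]([CH:2]=[CH2:8])=[CH:7]\C.O=[C:1]=[O:4]`. The ethyl member: `CC[C:5]1=[CH:2][CH2:8][C:1](=O)[O:4][C@@H:7]1C>>CC/[C:5]([CH:2]=[CH2:8])=[CH:7]\C.O=[C:1]=[O:4]`.

The pair shown is made of two reactions of a single class: from left to right as drawn, a retro-hetero-Diels-Alder loss of carbon dioxide from a 3,6-dihydro-2-pyranone to a diene each time.

The group on C5 is the one change between the two structures: an isopropyl group in the isopropyl member, an ethyl group in the ethyl member. On the left-hand side of each reaction stands a single molecule, a six-membered ring that runs from C1 through O4, C7, C5, C2 and C8 and closes back on C1. On the right-hand side stand two molecules: carbon dioxide, which holds C1 and O4, and an open-chain diene, which holds C8, C2, C5 and C7. In both members, C8-C1 and C7-O4 are gone on the right-hand side. There, C8-C2, C5-C7 and O4-C1 each rise to a double bond, and C2-C5 drops to a single bond. The changed group is bonded to C5 on both sides. C5 is thus an atom whose bonds change, through C2-C5 and C5-C7, and neither broken bond touches it. C7, which loses its bond to O4, is its direct neighbour.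

The structures of reactants and products were optimised once, at B3LYP-D3(BJ)/def2-SVP, and their harmonic frequencies come from that level too; for both members the reaction energy is taken between the separate, relaxed molecules of the two sides, right-hand side less left-hand side; the reaction energies compared come from the single level B3LYP-D3(BJ)/def2-SVP, for the gas phase; lower means further towards the negative; at 1.0 kcal/mol or less apart, two reaction energies are too close to call; the conditions behind a free energy are an ideal gas at 1 atm for each molecule, and 298.15 K; one molecule ends as two in both reactions: translation and rotation are gained at the cost of vibration, a gain of entropy that the free energy counts and the electronic energy does not.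

The reaction energies in electronic energy are 7.3 kcal/mol (the isopropyl member) and 4.6 kcal/mol (the ethyl member); the two differ by 2.7 kcal/mol, with the ethyl member the lower.

For the reaction energy in free energy the calculation returns -7.8 kcal/mol for the isopropyl member and -10.5 kcal/mol for the ethyl member; the ethyl member's reaction energy is the lower of the two, by 2.7 kcal/mol.

Subtracting the isopropyl member's reaction energy from the ethyl member's gives the energy of a formal exchange: the ethyl member's reaction forwards, the isopropyl member's backwards.

On going from electronic energy to free energy the reaction energy of the isopropyl member shifts by -15.1 kcal/mol, the one of the ethyl member by -15.1 kcal/mol: the difference stays at -2.7 kcal/mol, the same to the tenth.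

For this class the count runs over 300 pairs, which draw on 247 reactions: this change of the kind of energy shifts a reaction energy by 14.4 kcal/mol and the difference within a pair by 0.5 kcal/mol, median sizes; in eight pairs out of ten the difference changes by at most 1.2 kcal/mol; a lower member is named in electronic energy in 215 pairs; in free energy that member stays lower in 176, gives way in 1, and the call is too close in 38; that count includes this pair.

For a pair of the class that was not counted, the difference in free energy can be put equal to the one in electronic energy, a rule that is off by 1.2 kcal/mol or less eight times out of ten; the lower member stays the lower in 176 of 215 pairs that can be ranked; one reaction energy alone shifts by 14.4 kcal/mol in the median, at least double the 0.5 kcal/mol of a difference; what is measured is the change of the kind of energy, not the error of the harmonic treatment.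

In this pair the difference is the same to the tenth at both settings, within the rule's 1.2 kcal/mol; the ranking is the same both times: the ethyl member lies lower in electronic energy and in free energy.

How often such an estimate holds was counted on some computed cases of the class; for further cases it may hold less often.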